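`C[C@@:1]1([CH:3]=O)[CH:4]=[CH:8][CH:9]=[C:6]1Cl`

On the page, C1 is a saturated ring carbon that carries a methyl group and a formyl group. Its neighbour C6 carries chlorine and a double bond to C9, and the second double bond joins C4 and C8. The ring of the drawn molecule has five carbon atoms. The reaction as drawn is `C[C@@:1]1([CH:3]=O)[CH:4]=[CH:8][CH:9]=[C:6]1Cl>>C[C:1]1=[CH:4][CH:8]=[CH:9][C@:6]1(Cl)[CH:3]=O`.

As drawn, from left to right, this step is a [1,5]-sigmatropic shift of an acyl group around a cyclopentadiene ring.

The formyl carbon C3 moves from C1 to C6: the C3-C1 bond breaks and the C3-C6 bond forms. In the ring, C1-C4 and C9-C8 each rise to a double bond, while C6-C9 and C8-C4 each drop to a single bond.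

From the structures one would expect an easy shift. The forecaster reasoned that an acyl group would be among the most mobile groups on such a ring. It thought the carbonyl carbon would use a low-lying orbital to reach the diene end during the move. A hydrogen or an alkyl group should need a taller climb. For the two ends of the step, one would expect a near balance. The forecaster reasoned that chlorine would sit comfortably on a double-bond carbon in the reactant. The methyl group should steady a double bond in the product, but chlorine and the formyl group on one saturated carbon should repel each other. The forecaster judged that the chlorine's placement would tip the balance, so the step should end marginally uphill.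

Now for real figures. Barriers are counted from the reactant at its lowest located minimum; unless something else is named they are given in electronic energy, in the gas phase, at ωB97M-V/def2-TZVP//B3LYP-D3(BJ)/def2-SVP. The calculation gives a barrier in electronic energy above the reactant at its lowest located minimum at ωB97M-V/def2-TZVP//B3LYP-D3(BJ)/def2-SVP in the gas phase that comes to 17.0 kcal/mol. On the height of this climb, the blind forecast of 19.0 kcal/mol for the barrier in electronic energy above the reactant at its lowest located minimum at ωB97M-V/def2-TZVP//B3LYP-D3(BJ)/def2-SVP in the gas phase was 2.0 kcal/mol too high, which counts as a hit.

A practical chemist thinks in more than bare electronic energy, so the kinds of energy come next. Next in line stands a barrier in electronic energy with zero-point energy above the reactant at its lowest located minimum at ωB97M-V/def2-TZVP//B3LYP-D3(BJ)/def2-SVP in the gas phase that comes to 16.0 kcal/mol. Enthalpy brings a barrier in enthalpy above the reactant at its lowest located minimum at ωB97M-V/def2-TZVP//B3LYP-D3(BJ)/def2-SVP in the gas phase that comes to 15.6 kcal/mol. Going from electronic energy to enthalpy at B3LYP-D3(BJ)/def2-SVP in the gas phase lowers the barrier, counted from the reactant at its lowest located minimum, by 1.4 kcal/mol. Free energy brings a barrier in free energy (harmonic, 1 atm) above the reactant at its lowest located minimum at ωB97M-V/def2-TZVP//B3LYP-D3(BJ)/def2-SVP in the gas phase that comes to 16.7 kcal/mol. Going from electronic energy to free energy (harmonic, 1 atm) at B3LYP-D3(BJ)/def2-SVP in the gas phase moves the barrier, counted from the reactant at its lowest located minimum, by 0.3 kcal/mol, which counts as about the same. The other standard state brings a barrier in free energy (harmonic, 1 M) above the reactant at its lowest located minimum at ωB97M-V/def2-TZVP//B3LYP-D3(BJ)/def2-SVP in the gas phase that comes to 16.7 kcal/mol.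

The soft vibrations can be handled differently. The treatment of low modes after Grimme places each vibration's entropy between that of a harmonic oscillator and that of a free rotor, closer to the rotor the softer the vibration, while zero-point energy and enthalpy stay harmonic. This treatment gives a barrier in free energy (low modes after Grimme, 1 atm) above the reactant at its lowest located minimum at ωB97M-V/def2-TZVP//B3LYP-D3(BJ)/def2-SVP in the gas phase that comes to 16.4 kcal/mol. With the other standard state it gives a barrier in free energy (low modes after Grimme, 1 M) above the reactant at its lowest located minimum at ωB97M-V/def2-TZVP//B3LYP-D3(BJ)/def2-SVP in the gas phase that comes to 16.4 kcal/mol.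

There remains the starting point of the count. The path's own end offers a second one, with a barrier in electronic energy above the minimum at the reactant end of the path at ωB97M-V/def2-TZVP//B3LYP-D3(BJ)/def2-SVP in the gas phase that comes to 17.0 kcal/mol.

What is left is where the step leads. The calculation reports a 2.3 kcal/mol reaction energy in electronic energy between the minima at the two ends of the path at B3LYP-D3(BJ)/def2-SVP in the gas phase. It also reports a 1.9 kcal/mol reaction energy in electronic energy between the minima at the two ends of the path at ωB97M-V/def2-TZVP//B3LYP-D3(BJ)/def2-SVP in the gas phase. The step further shows a 2.6 kcal/mol reaction energy in electronic energy between the separate, relaxed molecules of the two sides at ωB97M-V/def2-TZVP//B3LYP-D3(BJ)/def2-SVP in the gas phase. The blind forecast of 1.0 kcal/mol for the reaction energy in electronic energy between the separate, relaxed molecules of the two sides at ωB97M-V/def2-TZVP//B3LYP-D3(BJ)/def2-SVP in the gas phase was 1.6 kcal/mol too low, which counts as a hit.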